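As drawn in `CO[c:8]1c(=O)o[cH:5][cH:9][cH:1]1.CO[C:6]#[C:7]C>>CO[C@@:8]12C(=O)O[C@@H:5]([CH:9]=[CH:1]1)[C:7](C)=[C:6]2OC`, a methoxy group sits on C8 of the ring and a second methoxy group on C6 of the alkyne, a methyl group sits on C7, and C5 bears a hydrogen atom. The step drawn here, read from left to right, is a Diels-Alder reaction of a 2-pyrone with an alkyne.

The pyrone, `CO[c:8]1[cH:1][cH:9][cH:5]oc1=O`, is a six-membered ring of five carbon atoms and one oxygen atom. Around the ring run C8, the carbonyl carbon, the ring oxygen, C5, C9 and C1, and C1 closes back onto C8. C8 stands between the carbonyl carbon and C1 and bears no hydrogen. C5 stands between the ring oxygen and C9. C9 and C1 each bear a hydrogen atom and no other group. The alkyne, `C[C:7]#[C:6]OC`, has C6 and C7 as the carbons of its triple bond, and neither of them bears hydrogen.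

Two bonds form, and each joins the alkyne to the ring: C8-C6 links the two carbons that bear methoxy groups, and C5-C7 links the ring carbon that bears hydrogen to the carbon that bears the methyl group. No bond breaks in the step as drawn. The remaining changes are changes of bond order, and the drawn structures show each of them. In the ring, C8-C1 drops to a single bond, C9-C5 drops to a single bond, and C1-C9 rises to a double bond. In the alkyne part, C6-C7 goes from a triple bond to a double bond.

The product, `CO[C:6]1=[C:7](C)[C@@H:5]2[CH:9]=[CH:1][C@@:8]1(OC)C(=O)O2`, is bicyclic. C8 and C5 are its bridgeheads, joined by three bridges of two atoms each: the carbonyl carbon with the ring oxygen, C1 with C9, and C6 with C7. C8 holds its methoxy group, the carbonyl carbon, C1 and C6. C5 holds its hydrogen, the ring oxygen, C9 and C7. The two methoxy groups end on neighbouring carbons, C8 and C6, and the methyl group stands on C7, next to the bridgehead C5.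

A bond's progress is the share made of its change in Wiberg bond order from end to end of the path; the energies, electronic, in the gas phase, at B3LYP-D3(BJ)/def2-SVP, count from the complex of the two partners. 25.2 kcal/mol is the barrier, -30.1 kcal/mol the reaction energy. The saddle point in numbers: C8-C6 2.37 Å (bond order 0.23) and C5-C7 2.17 Å (bond order 0.34). On the mean the two forming bonds have come 30% of their way at the saddle point; the 234 steps of its class computed alike show a median of 33%, eight of ten between 31% and 35%: this step lies at the lower edge of that span, within a point of its end. Halved at the median of their reaction energies, -32.0 kcal/mol, these steps show a median of 32% at the saddle points of the more downhill half and of 34% in the other half: in this class the bonds have come less far at the saddle points of the more downhill steps; this step is of the less downhill half. From class to class: of the 159 classes computed alike, the third whose median reaction energies are the most downhill (-108.0 kcal/mol to -34.6 kcal/mol) has its classes' saddle points at a median of 26%, the middle third 39%, the third at the uphill end (-9.5 kcal/mol to +38.3 kcal/mol) 51%; this step's class, at -32.0 kcal/mol, is of the middle third; for related steps textbooks know this direction, the more downhill the earlier the saddle point, as the Hammond postulate. Eight of ten or more of the steps of this step's class keep within 2 points of its median; allow for as much on a next step of the class; less far the more downhill that next step is.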